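Let us write the reaction on the board, `O=[C:4]=[CH2:8].C=[CH:7]N=C=N>>C=[C:7](N=C=N)[C:4](=O)[CH3:8]`, and start with the bonds that have to be made and broken. C4-C7 forms, and C8-H7 forms. C7-H7 breaks, and C8-C4 drops to a single bond. So two bonds form and one breaks, while the ketene keeps its two carbons joined. H7 starts on C7, the carbon that carries the nitrogen chain, and ends on C8, which becomes a methyl group in the product. C4 keeps its oxygen and takes C7 as a new neighbour.

At the saddle point the reacting atoms form a ring of four atoms. We have that saddle point and the minima on both sides as optimised at B3LYP-D3(BJ)/def2-SVP, and every other level here is a single point on those structures. Three questions go on the board. How high is the barrier at the level of the geometry? What do the two other levels give on those structures? And how large is the difference from the level of the geometry to each of them?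

The level is B3LYP-D3(BJ)/def2-SVP in the gas phase and the energies are given in electronic energy, unless something else is named; a barrier is counted from the separated molecules. For the step as drawn, the calculation gives a barrier in electronic energy above the separated molecules at B3LYP-D3(BJ)/def2-SVP in the gas phase that comes to 50.8 kcal/mol. Keeping the structures, a single point gives a barrier in electronic energy above the separated molecules at M06-2X/def2-TZVP//B3LYP-D3(BJ)/def2-SVP in the gas phase that comes to 56.7 kcal/mol. The next single point brings a barrier in electronic energy above the separated molecules at ωB97M-V/def2-TZVP//B3LYP-D3(BJ)/def2-SVP in the gas phase that comes to 56.8 kcal/mol.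

Now we write the differences beside these entries, in the same order. In electronic energy in the gas phase, the change from B3LYP-D3(BJ)/def2-SVP to M06-2X/def2-TZVP//B3LYP-D3(BJ)/def2-SVP raises the barrier, counted from the separated molecules, by 5.9 kcal/mol. For the remaining entry on the board, in electronic energy in the gas phase, the change from B3LYP-D3(BJ)/def2-SVP to ωB97M-V/def2-TZVP//B3LYP-D3(BJ)/def2-SVP raises the barrier, counted from the separated molecules, by 6.0 kcal/mol.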